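Question: for the rearrangement `C[c:11]1[c:8]([O:10][CH2:12][CH:7]=[CH2:13])[cH:9][cH:2][cH:5][cH:6]1>>C[C@:11]1([CH2:13][CH:7]=[CH2:12])[C:8](=[O:10])[CH:9]=[CH:2][CH:5]=[CH:6]1`, what does "the barrier" of the single saddle point amount to, and how does the figure depend on how it is quoted?

Answer. One bond is made and one is lost: C11-C13 forms, and O10-C12 breaks. The drawn structures show what goes along with this. C8-O10 rises to a double bond, giving the carbonyl group of the product. In the allyl unit, C12-C7 rises to a double bond and C7-C13 drops to a single bond, so the chain ends up attached through its other terminus. C11, which already carries the methyl group, becomes a carbon with four carbon neighbours in `[CH2:12]=[CH:7][CH2:13][C@:11]1(C)[CH:6]=[CH:5][CH:2]=[CH:9][C:8]1=[O:10]`, and the ring of `[CH2:13]=[CH:7][CH2:12][O:10][c:8]1[cH:9][cH:2][cH:5][cH:6][c:11]1C` is left as a cyclohexadienone. The atoms C11, C8, O10, C12, C7 and C13 form a ring of six atoms at the transition state, and its shape is a boat.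

How high does this saddle point lie, and how does the answer change with the level of theory and with the medium? A convention comes before any energy: barriers are counted from the reactant at its lowest located minimum; unless something else is named they are given in electronic energy, in the gas phase, at ωB97M-V/def2-TZVP//B3LYP-D3(BJ)/def2-SVP. For this step the calculation gives a barrier of 46.1 kcal/mol in electronic energy above the reactant at its lowest located minimum at ωB97M-V/def2-TZVP//B3LYP-D3(BJ)/def2-SVP in the gas phase.

Next comes the level of theory, on one unchanged geometry. According to the calculations, the same saddle point gives a barrier in electronic energy above the reactant at its lowest located minimum in the gas phase of 38.8 kcal/mol at B3LYP-D3(BJ)/def2-SVP, 41.2 kcal/mol at PBE0-D3(BJ)/def2-TZVP, 45.4 kcal/mol at ωB97X-D/def2-TZVP and 46.1 kcal/mol at ωB97M-V/def2-TZVP. Each value can also be stated as a shift against the level of the geometry itself. The calculation finds that going from B3LYP-D3(BJ)/def2-SVP to PBE0-D3(BJ)/def2-TZVP//B3LYP-D3(BJ)/def2-SVP, in electronic energy in the gas phase, raises the barrier by 2.4 kcal/mol. It also finds that going from B3LYP-D3(BJ)/def2-SVP to ωB97X-D/def2-TZVP//B3LYP-D3(BJ)/def2-SVP, in electronic energy in the gas phase, raises the barrier by 6.6 kcal/mol.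

The medium comes at the end, again for the unchanged saddle point. By the calculation, going from the gas phase to a conductor-like polarizable continuum model of toluene at B3LYP-D3(BJ)/def2-SVP, in electronic energy, lowers the barrier by 1.1 kcal/mol. By the same treatment, going from the gas phase to a conductor-like polarizable continuum model of acetonitrile at B3LYP-D3(BJ)/def2-SVP, in electronic energy, lowers the barrier by 2.1 kcal/mol.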